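`Cl[C:1]1=[C:6](c2ncco2)[O:5][C:10](=[O:7])[C:4]1=[O:3]>>[O+:7]#[C-:10].Cl[C:1]([C:6](c1ncco1)=[O:5])=[C:4]=[O:3]`

`CC(C)[C:6]1=[C:1](Cl)[C:4](=[O:3])[C:10](=[O:7])[O:5]1>>CC(C)[C:6]([C:1](Cl)=[C:4]=[O:3])=[O:5].[C-:10]#[O+:7]`

As drawn, from left to right, either reaction is a loss of carbon monoxide from a furan-2,3-dione to an alpha-oxoketene.

The two structures differ in one group, the substituent on C6: the oxazol-2-yl member carries an oxazole ring there, joined through the ring carbon between its nitrogen and its oxygen, and the isopropyl member carries an isopropyl group, joined through its central carbon. Each reactant is a five-membered ring of C1, C6, O5, C10 and C4, with O5 as the ring oxygen. C1 bears the chlorine and is double-bonded to C6, while C10 and C4 are neighbouring carbonyl carbons bearing O7 and O3. In both reactions two ring bonds break, O5-C10 and C10-C4, and no bond forms between atoms that were unbonded. C10 departs with O7 as carbon monoxide. O5-C6 rises to a double bond, C1-C6 drops to a single bond, C4-C1 rises to a double bond, and C10-O7 rises to a triple bond. The second product is an open-chain alpha-oxoketene, with C4 as the central ketene carbon, chlorine on C1, and C6 as the ketone carbon. The varied group therefore sits on C6, an atom with two bonds that change, directly next to O5, which loses its bond to C10.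

Both members' barriers are counted from the reactant at its lowest located minimum; every barrier below is an electronic energy in the gas phase; no lower barrier is named where the two lie within 1.0 kcal/mol; each structure is the one optimised at B3LYP-D3(BJ)/def2-SVP, whatever the level of its energy. For the oxazol-2-yl member the barrier at B3LYP-D3(BJ)/def2-SVP is 33.5 kcal/mol, for the isopropyl member it is 30.7 kcal/mol; the isopropyl member's is the lower by 2.8 kcal/mol. The barriers at B3LYP-D3(BJ)/def2-TZVP are 30.4 kcal/mol for the oxazol-2-yl member and 28.2 kcal/mol for the isopropyl member, a gap of 2.2 kcal/mol with the isopropyl member as the lower. Between B3LYP-D3(BJ)/def2-SVP and B3LYP-D3(BJ)/def2-TZVP the two barriers move by -3.1 kcal/mol (the oxazol-2-yl member) and -2.5 kcal/mol (the isopropyl member); the gap, the isopropyl member's barrier less the oxazol-2-yl member's, goes from -2.8 kcal/mol to -2.2 kcal/mol: a move of 0.6 kcal/mol. With 345 pairs of 238 reactions of this class counted, by size, the median move is 3.4 kcal/mol for a barrier and 0.2 kcal/mol for a gap, and eight gaps of ten move by 0.7 kcal/mol or less; among the 196 pairs with a called gap at B3LYP-D3(BJ)/def2-SVP the order is the same at B3LYP-D3(BJ)/def2-TZVP for 179, the other way round for none and too close to call for 17; this pair is one of those counted. For a further pair of this class, carry the gap over from B3LYP-D3(BJ)/def2-SVP to B3LYP-D3(BJ)/def2-TZVP unchanged and allow 0.7 kcal/mol, which covers eight cases of ten; the barriers themselves move at least twice as far: 3.4 kcal/mol in the median against 0.2 kcal/mol; these numbers are on the change of level alone, not on how true either level is. The gap of this pair moves by 0.6 kcal/mol, which lies within the 0.7 kcal/mol of eight in ten; and the order stands: the lower barrier is the isopropyl member's at B3LYP-D3(BJ)/def2-SVP and at B3LYP-D3(BJ)/def2-TZVP.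

How often such an estimate holds was counted on some computed cases of the class; for further cases it may hold less often.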